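How high is the barrier of the step `C[C:2]1=[C:9](c2cccc(C(F)(F)F)c2)[CH2:5]O[CH2:7]1>>C[c:2]1[c:9](-c2cccc(C(F)(F)F)c2)[cH:5]o[cH:7]1.[H][H]`, and what does its transition state look like?

The forecaster pictured the hydrogens H5 and H7 being pushed together across the ring. The step drawn here, read from left to right, is a loss of dihydrogen from a five-membered ring (a 1,4-elimination across the ring).

The drawing gives the setting. The ring holds C2, C9, C5, the oxygen and C7. C5 and C7 are the saturated ring carbons, and each is bonded to the ring oxygen. C2 carries the methyl group. C9 carries the aryl ring with its trifluoromethyl group. H5-H7 forms, while H5-C5 and C7-H7 break. In the drawn product C5-C9 and C2-C7 rise to double bonds, C9-C2 drops to a single bond, and the ring is a furan.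

The forecaster assumed that no ionic or radical intermediate would form. It reasoned that the barrier would be set by the cost of stretching two carbon-hydrogen bonds at once and bending the hydrogens toward each other. Against that cost should stand the gain from the developing furan, only partly realised at the transition state. The forecaster judged that the methyl and aryl groups would give no charge stabilisation to a neutral and synchronous transition state. It assumed that the remote trifluoromethyl group would be a spectator. The ring oxygen should weaken the carbon-hydrogen bonds at C5 and C7 a little, which should lower the barrier to a small degree. For the geometry, the forecaster reasoned that H5-C5 and C7-H7 would lengthen in unison. It reasoned that the two hydrogens would close on each other from the start, which should leave H5-H7 already short at the transition state. The forecaster concluded that the transition state would stand at the midpoint of the bond reorganisation.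

Now the calculation, beginning with the energy. Here energies are given in enthalpy at ωB97M-V/def2-TZVP//B3LYP-D3(BJ)/def2-SVP in the gas phase, unless something else is named, and a barrier is counted from the reactant at its lowest located minimum. The climb comes out as a barrier in enthalpy above the reactant at its lowest located minimum at ωB97M-V/def2-TZVP//B3LYP-D3(BJ)/def2-SVP in the gas phase that comes to 49.0 kcal/mol. The blind forecast of 47.0 kcal/mol for the barrier in enthalpy above the reactant at its lowest located minimum at ωB97M-V/def2-TZVP//B3LYP-D3(BJ)/def2-SVP in the gas phase lies 2.0 kcal/mol under the calculated value and counts as a hit. Over the whole step the balance is a reaction energy in enthalpy between the separate, relaxed molecules of the two sides at ωB97M-V/def2-TZVP//B3LYP-D3(BJ)/def2-SVP in the gas phase that comes to 9.6 kcal/mol.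

Next comes the geometry of the new bond. The departing dihydrogen has H5-H7 at 0.76 Å at the product end of the path. The optimised saddle point has H5-H7 at 1.05 Å at the transition state. The forecast of 0.98 Å for H5-H7 is 0.07 Å shorter than the calculated value and counts as a hit.

The two carbon-hydrogen bonds begin with H5-C5 at 1.11 Å at the reactant end of the path and C7-H7 at 1.11 Å. The saddle point stretches them to H5-C5 at 1.50 Å at the transition state and C7-H7 at 1.52 Å. The forecast of 1.50 Å for C7-H7 is 0.02 Å shorter than the calculated value and counts as a hit.

How far has each bond come? For this question, charges are IAO charges and bond orders are Wiberg bond orders in the IAO basis, at B3LYP-D3(BJ)/def2-SVP. The computed structure carries H5-H7 with a bond order of 0.43 at the transition state, H5-C5 with a bond order of 0.46 and C7-H7 with a bond order of 0.45. Inside the ring stand C5-C9 with a bond order of 1.20, C2-C7 with a bond order of 1.23 and C9-C2 with a bond order of 1.51.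

The hydrogens carry a charge of 0.11 e on H5 at the reactant end of the path and a charge of 0.12 e on H7. At the saddle point they carry a charge of 0.00 e on H5 at the transition state and a charge of 0.00 e on H7.

Progress along the path comes next. H5-H7 has covered 43% of the way to its product bond order. Likewise, H5-C5 has covered 50% of the way to its product bond order. For the other carbon-hydrogen bond, C7-H7 has covered 51% of the way to its product bond order. At the transition state, C7-H7 and H5-C5 are about equally far along. Along the path C7-H7 and H5-C5 change together, and along the path the bonds change in one stage. Over all three, the three forming and breaking bonds have made 48% of their change in bond order on average at the transition state. The blind forecast that the transition state would be central holds: the transition state is central.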